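Which bonds have to be made and which broken in `FC(F)(F)c1ccc([C:10]([CH:5]=[C:3]=[O:9])=[O:2])cc1.[CH2:6]=[O:8]>>FC(F)(F)c1ccc([C:10]2=[CH:5][C:3](=[O:9])[O:8][CH2:6][O:2]2)cc1`? Two bonds form, O2-C6 and C3-O8, and neither partner loses an atom. C6-O8 and O2-C10 drop to a single bond. C5-C3 drops to a single bond too, and C10-C5 rises to a double bond. The product carries a six-membered ring. As drawn, from left to right, this step is a [4+2] cycloaddition of an alpha-oxoketene with a carbonyl compound to a 1,3-dioxin-4-one.

A sceptic stops at the phrase "the barrier" of this step. What has to be known before one number can stand for it? Which kind of energy is meant, and where does the count begin? A convention has to come before any figure: barriers are counted from the separated molecules; unless something else is named they are given in electronic energy, in the gas phase, at ωB97M-V/def2-TZVP//B3LYP-D3(BJ)/def2-SVP. The saddle point of the step presents a 2.9 kcal/mol barrier in electronic energy above the separated molecules at ωB97M-V/def2-TZVP//B3LYP-D3(BJ)/def2-SVP in the gas phase.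

What happens once zero-point energy is included? This saddle point then carries a 5.1 kcal/mol barrier in electronic energy with zero-point energy above the separated molecules at ωB97M-V/def2-TZVP//B3LYP-D3(BJ)/def2-SVP in the gas phase. Enthalpy is the next kind to ask about. The enthalpy of activation is the difference in enthalpy between the saddle point and the starting molecules, with zero-point and thermal energy included. The calculation finds a 4.1 kcal/mol barrier in enthalpy above the separated molecules at ωB97M-V/def2-TZVP//B3LYP-D3(BJ)/def2-SVP in the gas phase. And in free energy? The step has a 16.4 kcal/mol barrier in free energy (harmonic, 1 atm) above the separated molecules at ωB97M-V/def2-TZVP//B3LYP-D3(BJ)/def2-SVP in the gas phase. Does the treatment of the low modes change that figure? With those modes handled after Grimme, the step shows a 16.7 kcal/mol barrier in free energy (low modes after Grimme, 1 atm) above the separated molecules at ωB97M-V/def2-TZVP//B3LYP-D3(BJ)/def2-SVP in the gas phase. What does the standard state do? With that changed as well, the step presents a 14.8 kcal/mol barrier in free energy (low modes after Grimme, 1 M) above the separated molecules at ωB97M-V/def2-TZVP//B3LYP-D3(BJ)/def2-SVP in the gas phase.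

All of these count from the separated molecules. What if the count begins elsewhere? The path has a complex of the two partners at its reactant end. Counted from that complex, the electronic energy gives a 7.7 kcal/mol barrier in electronic energy above the complex of the two partners at ωB97M-V/def2-TZVP//B3LYP-D3(BJ)/def2-SVP in the gas phase. The free energy counted from there gives a 10.4 kcal/mol barrier in free energy (low modes after Grimme, 1 atm) above the complex of the two partners at ωB97M-V/def2-TZVP//B3LYP-D3(BJ)/def2-SVP in the gas phase. How far apart do the two zeros lie? Counted from the complex of the two partners the barrier in electronic energy at B3LYP-D3(BJ)/def2-SVP in the gas phase is 6.7 kcal/mol higher than counted from the separated molecules. The depth of the complex is no sharp number here: in a double-zeta basis close partners borrow each other's basis functions, and that lowers both the complex and the transition state by a few kcal/mol against the separated molecules.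

Where does the step lead? The path has a reaction energy in electronic energy between the minima at the two ends of the path at B3LYP-D3(BJ)/def2-SVP in the gas phase that comes to -30.0 kcal/mol. The step has a reaction energy in electronic energy between the minima at the two ends of the path at ωB97M-V/def2-TZVP//B3LYP-D3(BJ)/def2-SVP in the gas phase that comes to -30.1 kcal/mol.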